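Start with what sits on the reacting atoms. In `C/[N+:4]([O-:6])=[CH:7]/C1CC1` the carbon C7 carries a cyclopropyl group and one hydrogen, the nitrogen N4 carries a methyl group and a formal positive charge, and the oxygen O6 holds the formal negative charge. In `NC(=O)[CH:5]=[CH2:2]` the carbon C5 carries the primary amide group, while C2 is a plain methylene end. The product `C[N:4]1[O:6][CH2:2][C@@H:5](C(N)=O)[C@@H:7]1C1CC1` is a saturated ring of five atoms in which the amide carbon stands next to the cyclopropyl carbon.

To get there, two new bonds are needed: C7-C5 forms and O6-C2 forms. Along the way C7-N4 drops to a single bond and C5-C2 drops to a single bond. At the saddle point the reacting atoms form a ring of five atoms, and its shape is endo, with the amide partner s-cis.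

How high is the barrier for this step, and how much does the answer depend on the level at which it is evaluated? A convention comes before any energy: the level is B3LYP-D3(BJ)/def2-SVP in the gas phase and the energies are given in electronic energy, unless something else is named; a barrier is counted from the separated molecules. All structures were optimised at that level, and every other level is a single point on them.

The dispersion term is a matter of its own: at B3LYP-D3(BJ)/def2-SVP, in electronic energy, the D3(BJ) dispersion term lowers the barrier, counted from the separated molecules, by 9.5 kcal/mol.

Now the change of level itself. The calculation finds that going from B3LYP-D3(BJ)/def2-SVP to M06-2X/def2-TZVP//B3LYP-D3(BJ)/def2-SVP, in electronic energy in the gas phase, raises the barrier, counted from the separated molecules, by 5.7 kcal/mol. For the remaining level, going from B3LYP-D3(BJ)/def2-SVP to ωB97M-V/def2-TZVP//B3LYP-D3(BJ)/def2-SVP, in electronic energy in the gas phase, raises the barrier, counted from the separated molecules, by 5.0 kcal/mol.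

What are the barriers themselves? Computed side by side, with the saddle point and the minima on both sides kept as optimised at B3LYP-D3(BJ)/def2-SVP, the barrier in electronic energy above the separated molecules in the gas phase comes to 2.0 kcal/mol at B3LYP-D3(BJ)/def2-SVP, 11.5 kcal/mol at B3LYP/def2-SVP, 7.7 kcal/mol at M06-2X/def2-TZVP and 7.0 kcal/mol at ωB97M-V/def2-TZVP.

What does the ring closure pay back at the geometry's own level? The step has a reaction energy in electronic energy between the separate, relaxed molecules of the two sides at B3LYP-D3(BJ)/def2-SVP in the gas phase that comes to -30.1 kcal/mol. Leaving out the dispersion term gives a reaction energy in electronic energy between the separate, relaxed molecules of the two sides at B3LYP/def2-SVP//B3LYP-D3(BJ)/def2-SVP in the gas phase that comes to -21.3 kcal/mol. Next comes a reaction energy in electronic energy between the separate, relaxed molecules of the two sides at M06-2X/def2-TZVP//B3LYP-D3(BJ)/def2-SVP in the gas phase that comes to -31.8 kcal/mol. The final entry is a reaction energy in electronic energy between the separate, relaxed molecules of the two sides at ωB97M-V/def2-TZVP//B3LYP-D3(BJ)/def2-SVP in the gas phase that comes to -33.6 kcal/mol.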